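How long, at the transition state, are the bond being made and the bond being broken, and what does the climb to that point cost? The step in question is `CC[S@@:8](=O)[O:2][C:3](C)(C)[C:1]#[CH:4]>>CC[S@:8](=O)([CH:4]=[C:1]=[C:3](C)C)=[O:2]`.

The step drawn here, read from left to right, is a [2,3] rearrangement of a propargyl sulfinate to an allenyl sulfone.

On the left, S8 carries an ethyl group, a doubly bonded oxygen and O2, and O2 links the sulfur to C3. C3 is a carbon with two methyl groups, and it is joined to C1. C1 is triple-bonded to C4, the terminal carbon, which bears a hydrogen. On the right, S8 is bonded to C4 and holds two doubly bonded oxygens, while C4, C1 and C3 make up the allene chain, with the two methyl groups still on C3. Reading the two drawings against each other, C4-S8 forms and C3-O2 breaks. C4-C1 is drawn triple on the left and double on the right, C1-C3 gains double-bond character, and O2-S8 rises to a double bond. The reacting atoms S8, O2, C3, C1 and C4 form a ring of five atoms at the transition state.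

What, then, are the dimensions of that ring? The optimised saddle point has a single imaginary frequency of 328i cm-1 and lengths of 2.38 Å for C4-S8 and 1.94 Å for C3-O2 at the transition state. The ends of the path supply the reference distances, with C3-O2 measuring 1.45 Å at the reactant end of the path and C4-S8 measuring 1.81 Å at the product end of the path.

Distances alone leave open how far each bond has travelled. By bond order is meant the Wiberg bond order in the IAO basis, by charge the IAO charge, at B3LYP-D3(BJ)/def2-SVP. C4-S8 has covered 37% of the way to its product bond order at the transition state, and C3-O2 has covered 55% of the way to its product bond order. Which of the two has come further? C3-O2 is further along than C4-S8 at the transition state. On average the two forming and breaking bonds stand at 46% of their change in bond order at the transition state, and this is a central transition state. The path has a single stage.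

What of the carbon chain and the sulfur-oxygen link at this point? The saddle point carries a C4-C1 bond order of 2.42 at the transition state, a C1-C3 bond order of 1.30 and an O2-S8 bond order of 0.97.

And what becomes of the charge on the pair S8 and O2? The starting structure has a charge of 1.22 e on S8 at the reactant end of the path and a charge of -0.58 e on O2. The transition state has a charge of 1.45 e on S8 at the transition state and a charge of -0.75 e on O2.

That leaves the cost of the climb. What follows is electronic energy at ωB97M-V/def2-TZVP on geometries from B3LYP-D3(BJ)/def2-SVP in the gas phase wherever nothing else is named, with each barrier counted from the minimum at the reactant end of the path. In the calculation, the barrier in electronic energy above the minimum at the reactant end of the path in the gas phase, always with the saddle point and the minima on both sides as optimised at B3LYP-D3(BJ)/def2-SVP, comes to 30.8 kcal/mol at B3LYP-D3(BJ)/def2-SVP, 27.7 kcal/mol at B3LYP-D3(BJ)/6-31G(d), 31.1 kcal/mol at PBE0-D3(BJ)/def2-SVP, 36.2 kcal/mol at ωB97X-D/def2-SVP and 31.1 kcal/mol at ωB97M-V/def2-TZVP.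

Where does the step end? The computed profile closes with a -13.5 kcal/mol reaction energy between the minima at the two ends of the path, in electronic energy at ωB97M-V/def2-TZVP//B3LYP-D3(BJ)/def2-SVP in the gas phase.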